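`C[C:5](N)([C:1]#N)[C-:8]=[NH2+:3]`

C8-C1 has to form and C5-C1 has to break in the step `C[C:5](N)([C:1]#N)[C-:8]=[NH2+:3]>>C/[C:5](N)=[C:8](\[C:1]#N)[NH2:3]`. The steps of one class all share one pattern of changing bonds between the same elements; in this step a carbon-carbon bond forms, a carbon-carbon bond breaks, a carbon-carbon single bond becomes a double bond and a carbon-nitrogen double bond becomes a single bond; the members are steps that start from one molecule, taken from a public data set and computed anew. In the steps of one class the same bonds change and the same ones share an atom; the members have at most 10 non-hydrogen atoms. The reactant is a single open-chain molecule with seven non-hydrogen atoms. C5 is a saturated carbon with four substituents: a methyl group, an amino group, the cyano group whose carbon is C1, and C8. C8 bears no hydrogen; it is bonded only to C5 and N3, carries a formal negative charge and is double-bonded to N3. N3 carries two hydrogens and a formal positive charge, which leaves the reactant neutral overall as drawn. The cyano group passes from C5 to its neighbour C8. C8-N3 drops to a single bond and C8-C5 rises to a double bond. At the saddle point C1, C5 and C8 form a three-membered ring, and N3 lies outside it. In the product, C5 bears the methyl and amino groups across the new double bond from C8, which bears the cyano group and N3, now a neutral amino nitrogen; the cyano group and the methyl group stand cis as drawn. The geometries come from B3LYP-D3(BJ)/def2-SVP; the barriers, electronic energies in the gas phase, count from the minimum at the reactant end of the path. Between B3LYP/def2-SVP and B3LYP-D3(BJ)/def2-SVP this step's barrier moves by +0.4 kcal/mol: from 22.6 kcal/mol to 23.0 kcal/mol. For that change the class's median is +0.2 kcal/mol over 137 steps computed alike; eight of ten lie between -0.4 kcal/mol and +0.6 kcal/mol; this step lies inside that span. +0.2 kcal/mol: so small is the class's median move between B3LYP/def2-SVP and B3LYP-D3(BJ)/def2-SVP; for a next step of this class computed alike the allowance is what matters, 0.6 kcal/mol around the barrier at B3LYP/def2-SVP with the median added; eight of ten or more of the counted steps lay inside. For this step the sum of 22.6 kcal/mol and the median is 22.8 kcal/mol; the barrier at B3LYP-D3(BJ)/def2-SVP is 23.0 kcal/mol, 0.2 kcal/mol away, within the allowance; without the median the distance is 0.4 kcal/mol. This step is one of the 137 steps counted.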